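How far does a barrier change when I recompute the same saddle point at another level of theory?

Start with the ring of four reacting atoms at the saddle point of `C[N:3]([CH:1]=[O:7])[CH2:6]O>>C/[N:3]=[CH:1]/[O:7][CH2:6]O`: C6, N3, C1 and O7. Read the two sides of the arrow. On the left, N3 carries the methyl group, the formyl carbon C1 and the methylene carbon C6, which holds a hydroxyl group. On the right, C6 is bonded to O7. So the methylene group moves from nitrogen to oxygen. C6-N3 breaks and C6-O7 forms in the same step, while N3-C1 rises to a double bond and C1-O7 drops to a single bond.

The saddle point and the minima on both sides were optimised at B3LYP-D3(BJ)/def2-SVP in gas phase. Every other level in this answer is a single point on those structures. Two questions are open. How high is the saddle point at each level? And how far does each level stand from the one that supplied the structures?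

To put numbers on that, we need a convention: unless something else is named, an energy here is an electronic energy at B3LYP-D3(BJ)/def2-SVP in the gas phase, and a barrier is counted from the minimum at the reactant end of the path. For the level that found the structures, the calculation gives a 62.7 kcal/mol barrier in electronic energy above the minimum at the reactant end of the path at B3LYP-D3(BJ)/def2-SVP in the gas phase. The next single point yields a 62.2 kcal/mol barrier in electronic energy above the minimum at the reactant end of the path at B3LYP/def2-SVP//B3LYP-D3(BJ)/def2-SVP in the gas phase. The last level changes both functional and basis set. There the computed climb is a 69.0 kcal/mol barrier in electronic energy above the minimum at the reactant end of the path at M06-2X/def2-TZVP//B3LYP-D3(BJ)/def2-SVP in the gas phase.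

Now the other end of the path. Setting the product against the reactant, the calculation arrives at a 19.7 kcal/mol reaction energy in electronic energy between the minima at the two ends of the path at B3LYP-D3(BJ)/def2-SVP in the gas phase. The next single point yields an 18.4 kcal/mol reaction energy in electronic energy between the minima at the two ends of the path at B3LYP/def2-SVP//B3LYP-D3(BJ)/def2-SVP in the gas phase. The last level comes to a 17.2 kcal/mol reaction energy in electronic energy between the minima at the two ends of the path at M06-2X/def2-TZVP//B3LYP-D3(BJ)/def2-SVP in the gas phase.

That leaves the second question, with each level set against the structures' own level, in the same order. Start with the term that separates the first two levels: at B3LYP-D3(BJ)/def2-SVP, in electronic energy, the D3(BJ) dispersion term moves the barrier, counted from the minimum at the reactant end of the path, by 0.6 kcal/mol, which counts as about the same. Last comes the change to the other functional and basis set: going from B3LYP-D3(BJ)/def2-SVP to M06-2X/def2-TZVP//B3LYP-D3(BJ)/def2-SVP, in electronic energy in the gas phase, raises the barrier, counted from the minimum at the reactant end of the path, by 6.2 kcal/mol.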